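`COB(OC)/[CH:7]=[CH:1]/[CH:6]=[CH2:3].FC(F)[CH:2]=[O:4]`

A boron atom bearing two methoxy groups sits on C7, one end of the diene, while the other end, C3, is a methylene carbon; a difluoromethyl group sits on C2, the carbonyl carbon of the aldehyde, in the reaction `COB(OC)/[CH:7]=[CH:1]/[CH:6]=[CH2:3].FC(F)[CH:2]=[O:4]>>COB(OC)[C@H:7]1[CH:1]=[CH:6][CH2:3][C@H:2](C(F)F)[O:4]1`. Two bonds form, C3-C2 and C7-O4. C6-C1 rises to a double bond. C3-C6 drops to a single bond, C1-C7 drops to a single bond, and C2-O4 drops to a single bond. The product `COB(OC)[C@H:7]1[CH:1]=[CH:6][CH2:3][C@H:2](C(F)F)[O:4]1` holds a six-membered ring that contains O4. The step drawn here, read from left to right, is a hetero-Diels-Alder reaction of a diene with a heterodienophile. At the saddle point the reacting atoms form a ring of six atoms, and this path is exo, with the difluoromethyl group as the reference.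

How high is that saddle point? From which starting point is its height counted, and what happens to the number when the level of theory or the medium changes? The setting, unless another is named: electronic energy, ωB97M-V/def2-TZVP//B3LYP-D3(BJ)/def2-SVP, the gas phase, with a barrier measured from the separated molecules. On this footing the step has an 18.0 kcal/mol barrier at ωB97M-V/def2-TZVP//B3LYP-D3(BJ)/def2-SVP in the gas phase, in electronic energy, above the separated molecules. The two partners also form a complex, and that minimum is a starting point of its own. The same saddle point also carries an 18.6 kcal/mol barrier at ωB97M-V/def2-TZVP//B3LYP-D3(BJ)/def2-SVP in the gas phase, in electronic energy, above the complex of the two partners. How far apart do the two starting points lie at the level of the geometries? Counted from the complex of the two partners the barrier in electronic energy at B3LYP-D3(BJ)/def2-SVP in the gas phase is 4.6 kcal/mol higher than counted from the separated molecules. Keep basis-set superposition in mind: with a double-zeta basis, partners that sit close use each other's basis functions, so the complex and the saddle point both come out a few kcal/mol too low relative to the separated molecules.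

What do other levels give for the same structures? Side by side, the barrier in electronic energy above the separated molecules in the gas phase, always with the saddle point and the minima on both sides as optimised at B3LYP-D3(BJ)/def2-SVP, comes to 10.1 kcal/mol at B3LYP-D3(BJ)/def2-SVP, 9.6 kcal/mol at B3LYP-D3(BJ)/6-31G(d), 18.1 kcal/mol at M06-2X/def2-TZVP and 18.0 kcal/mol at ωB97M-V/def2-TZVP. Set against the level of the geometries, from B3LYP-D3(BJ)/def2-SVP to B3LYP-D3(BJ)/6-31G(d)//B3LYP-D3(BJ)/def2-SVP the barrier, counted from the separated molecules, moves by 0.5 kcal/mol: the two values count as about the same; both barriers are in electronic energy in the gas phase. From B3LYP-D3(BJ)/def2-SVP to M06-2X/def2-TZVP//B3LYP-D3(BJ)/def2-SVP the barrier, counted from the separated molecules, rises by 8.0 kcal/mol; both barriers are in electronic energy in the gas phase.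

Last comes the medium, and three continuum calculations address it. The barrier, counted from the separated molecules, rises by 1.5 kcal/mol on the way from the gas phase into a conductor-like polarizable continuum model of acetonitrile, at B3LYP-D3(BJ)/def2-SVP, in electronic energy. The barrier, counted from the separated molecules, moves by 0.9 kcal/mol on the way from the gas phase into a conductor-like polarizable continuum model of toluene, at B3LYP-D3(BJ)/def2-SVP, in electronic energy: the two values count as about the same. The barrier, counted from the separated molecules, moves by 0.6 kcal/mol on the way from the gas phase into the SMD (solvation model based on density) continuum model of toluene, at B3LYP-D3(BJ)/def2-SVP, in electronic energy: the two values count as about the same.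

The path leads on to the ring. The step has a -21.9 kcal/mol reaction energy at B3LYP-D3(BJ)/def2-SVP in the gas phase, in electronic energy, between the minima at the two ends of the path. The path ends with a -25.3 kcal/mol reaction energy at ωB97M-V/def2-TZVP//B3LYP-D3(BJ)/def2-SVP in the gas phase, in electronic energy, between the minima at the two ends of the path.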